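`O=[S:8]1(=O)[CH2:7][CH:6]=[CH:3][C:2](c2ccc(Cl)cc2)=[CH:10][CH2:4]1>>O=[S:8]=O.Clc1ccc(/[C:2](=[CH:3]/[CH:6]=[CH2:7])[CH:10]=[CH2:4])cc1`

`O=[S:8]1(=O)[CH2:7][CH:6]=[CH:3][C:2](c2c(F)c(F)c(F)c(F)c2F)=[CH:10][CH2:4]1>>O=[S:8]=O.Fc1c(F)c(F)c(/[C:2](=[CH:3]/[CH:6]=[CH2:7])[CH:10]=[CH2:4])c(F)c1F`

One class holds both reactions shown: taken from left to right as drawn, either one is a cheletropic loss of sulfur dioxide from a 2,7-dihydrothiepine 1,1-dioxide to a hexa-1,3,5-triene whose middle double bond is cis along the chain.

The 4-chlorophenyl member and the pentafluorophenyl member share one skeleton: a seven-membered ring of six carbon atoms and the sulfur atom S8, which carries two oxygen atoms and is bonded to the methylene carbons C7 and C4. The ring's two double bonds are C6-C3 and C2-C10. In each member this ring, with its aryl group, is the one molecule on the left-hand side. Two molecules stand on the right-hand side: sulfur dioxide and an open-chain triene whose six carbons run in the order C7, C6, C3, C2, C10, C4.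

The bonds C7-S8 and C4-S8 are gone on the right-hand side, so the ring is open and S8 stands apart with its two oxygen atoms. C7-C6, C3-C2 and C10-C4 each rise to a double bond, while C6-C3 and C2-C10 each drop to a single bond. No pair of atoms is newly bonded.

The one group that is changed is the aryl group, a 4-chlorophenyl ring in the one member and a pentafluorophenyl ring in the other. On both sides it stands on C2, an atom on which C3-C2 and C2-C10 both change. C2 has no bond to S8; it lies two bonds from C4 and three bonds from C7.

At neither level is a structure relaxed again: reactants and products stand as optimised at B3LYP-D3(BJ)/def2-SVP; reaction energies are ranked with their signs, the more negative being the lower, and not ranked at 1.0 kcal/mol or less apart; the reaction energies compared are electronic ones, for the gas phase; one definition serves both members: right-hand side less left-hand side, taken between the separate, relaxed molecules of the two sides.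

For the reaction energy at B3LYP-D3(BJ)/def2-SVP the calculation returns 13.7 kcal/mol for the 4-chlorophenyl member and 12.0 kcal/mol for the pentafluorophenyl member; the two differ by 1.7 kcal/mol, with the pentafluorophenyl member the lower.

The reaction energies at ωB97M-V/def2-TZVP are 21.5 kcal/mol (the 4-chlorophenyl member) and 19.8 kcal/mol (the pentafluorophenyl member); the difference comes to 1.7 kcal/mol, and the lower value belongs to the pentafluorophenyl member.

On paper, the pentafluorophenyl member's reaction forwards and the 4-chlorophenyl member's backwards add up to an exchange, whose energy is the pentafluorophenyl member's reaction energy less the 4-chlorophenyl member's.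

As the level changes, the 4-chlorophenyl member's reaction energy shifts by +7.8 kcal/mol, the pentafluorophenyl member's by +7.8 kcal/mol: the difference stays at -1.7 kcal/mol, the same to the tenth.

For this class the count runs over 128 pairs, which draw on 92 reactions: signs aside, the median is 7.9 kcal/mol for a reaction energy's shift and 0.5 kcal/mol for a difference's change, and 1.0 kcal/mol bounds the change in eight pairs out of ten; for the 82 pairs that can be ranked at B3LYP-D3(BJ)/def2-SVP, the ranking at ωB97M-V/def2-TZVP is the same in 66, reversed in none and too close to call in 16; this pair was itself counted for the class.

If a further pair from the class is to be judged, the difference at ωB97M-V/def2-TZVP can be put equal to the one at B3LYP-D3(BJ)/def2-SVP, a rule that is off by 1.0 kcal/mol or less eight times out of ten; of the 82 ranked pairs the ranking survives in 66; single reaction energies are shifted at least twice as much, 7.9 kcal/mol against 0.5 kcal/mol in the median; the counts compare one setting with the other and give no verdict on either level.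

In this pair the difference is the same to the tenth at both settings, within the rule's 1.0 kcal/mol; at B3LYP-D3(BJ)/def2-SVP as at ωB97M-V/def2-TZVP, the lower reaction energy belongs to the pentafluorophenyl member.

How often such an estimate holds was counted on some computed cases of the class; for further cases it may hold less often.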